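`C[C:5](N[C:9](=O)[NH2:3])=[CH2:1]`

Four atoms make up the ring in which everything happens here: C9, C5, C1 and N3. In the starting material `C[C:5](N[C:9](=O)[NH2:3])=[CH2:1]` two of the four sides of that ring are already bonds. C9 is the carbonyl carbon and carries the terminal amino nitrogen N3. C5 is the alkene carbon that bears the methyl group and the ring-to-be nitrogen, and C1 is its methylene partner. C9 and C5 are linked only through that bridging nitrogen, which stays where it is throughout.

The product `C[C:5]1([CH2:1][NH2:3])N[C:9]1=O` tells what has to happen. C9-C5 forms, and with the bridging nitrogen this closes a three-membered lactam. N3-C1 forms, so the amino group ends up on the methylene carbon. C9-N3 breaks. C5-C1 drops to a single bond. In effect the amino group leaves the carbonyl carbon and lands on the far end of the alkene, while the carbonyl carbon takes the near end.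

That leaves a few things open for a chemist who wants to know what this costs. How high is the barrier? Where on the path does the top lie? Does the amino group let go of C9 while the new bonds are being made, or does one event trail the other?

Two conventions are needed for the walk along the path. On energies, unless something else is named, an energy here is an electronic energy at B3LYP-D3(BJ)/def2-SVP in the gas phase, and a barrier is counted from the minimum at the reactant end of the path. On bonding, bond orders are Wiberg bond orders in the IAO basis.

Start at the reactant end and look at how C9 stands to C5, how N3 stands to C1, and what the old bond of the amino group looks like: at 1% of the stretch of the path in which the bonds change the electronic energy at B3LYP-D3(BJ)/def2-SVP in the gas phase is 42.7 kcal/mol above the minimum at the reactant end of the path, with C9-C5 at 2.13 Å (bond order 0.04), N3-C1 at 2.43 Å (0.02), C9-N3 at 1.43 Å (1.04).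

The next thing to locate is the top of the hill. In the calculation the transition state lies at 43% of the stretch of the path in which the bonds change. Its height comes out as a barrier in electronic energy above the minimum at the reactant end of the path at B3LYP-D3(BJ)/def2-SVP in the gas phase that comes to 90.5 kcal/mol. A single-point energy on the same geometry yields a barrier in electronic energy above the minimum at the reactant end of the path at ωB97M-V/def2-TZVP//B3LYP-D3(BJ)/def2-SVP in the gas phase that comes to 88.8 kcal/mol.

Now the question of sequence for the amino group, which has one bond to give up and one to make. Here along the path N3-C1 changes before C9-N3. For the carbonyl carbon, which trades one partner for another, along the path C9-N3 lags behind C9-C5.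

Finally the product end, where the things to check are the two new bonds and what remains between the carbonyl carbon and its former amino group: at 99% of the stretch of the path in which the bonds change the electronic energy at B3LYP-D3(BJ)/def2-SVP in the gas phase is 59.7 kcal/mol above the minimum at the reactant end of the path, with C9-C5 at 1.48 Å (bond order 0.90), N3-C1 at 1.47 Å (1.00), C9-N3 at 2.18 Å (0.15).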